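The drawing `CO[C:6](=O)[C@@:1]1(C)[CH:5]=[CH:2][CH:4]=[CH:9]1>>CO[C:6](=O)[C@@H:5]1[C:1](C)=[CH:9][CH:4]=[CH:2]1` puts two groups on one ring carbon of the reactant: C1 bears a methyl group and the ester group, whose carbonyl carbon is C6. The step drawn here, read from left to right, is a [1,5]-sigmatropic shift of an acyl group around a cyclopentadiene ring. The ring of the reactant has five carbons, linked in the sequence C1, C5, C2, C4, C9 and back to C1. C1 is the one ring atom without a hydrogen, and it has four single bonds: to C5, to C9, to the methyl carbon and to C6. The other four ring atoms each bear one hydrogen and make up two double bonds, C5-C2 and C4-C9, joined through the single bond C2-C4. Both ring neighbours of C1, C5 and C9, are therefore double-bonded carbons bearing one hydrogen. The labels mark C5 as the atom that receives the ester group. C6 keeps its carbonyl oxygen and its methoxy oxygen, and no bond inside the ester group changes. One bond breaks, C6-C1, and one bond forms, C6-C5. In the same step, C1-C9 rises to a double bond and C2-C4 rises to a double bond. C5-C2 drops to a single bond and C4-C9 drops to a single bond. All four of these bonds lie in the ring. No carbon-hydrogen bond changes, the methyl group stays on C1, and the five ring carbons stay linked in the same sequence. In the product `CO[C:6](=O)[C@H:5]1[CH:2]=[CH:4][CH:9]=[C:1]1C`, C5 has four single bonds and carries the ester group and a hydrogen, and C1 is a double-bonded ring carbon carrying the methyl group. Counted from the reactant at its lowest located minimum; in this class one molecule passes through the saddle point; all at B3LYP-D3(BJ)/def2-SVP, geometries and harmonic frequencies too, as an ideal gas at 298.15 K and 1 atm. The Gibbs free energy of activation is the electronic barrier plus the changes in zero-point energy and thermal enthalpy, plus the entropy term, which is minus the temperature times the change in entropy. The barrier goes from 27.9 kcal/mol in electronic energy to 27.4 kcal/mol in free energy: by -0.5 kcal/mol. In the 145 reactions counted for this class the median correction is -0.6 kcal/mol, four in five from -1.4 kcal/mol to +0.1 kcal/mol; here it lies inside that range. What to try on a further reaction of the class: take off 0.6 kcal/mol, allow a margin of 0.8 kcal/mol; at least four cases in five stayed inside that. What the median correction gives here, 27.3 kcal/mol, misses the computed 27.4 kcal/mol by 0.1 kcal/mol: inside the margin.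

How often such an estimate holds was counted on some computed cases of the class; for further cases it may hold less often.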